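Which bonds have to be made here, which broken, and between which atoms? Look at the reaction as drawn: `C[C:1](C)=[S+:8][O-:3].C[C:9]#[C:4]c1ccccc1F>>C[C:1]1(C)[S:8][O:3][C:9](C)=[C:4]1c1ccccc1F`. As drawn, from left to right, this step is a 1,3-dipolar cycloaddition of a sulfine (a thiocarbonyl oxide) to an alkyne.

Take the molecule on the left of the plus sign. C1 is a carbon with two methyl groups, joined by a double bond to S8. S8 carries a positive formal charge and O3 a negative one, and the two atoms are joined by a single bond as drawn.

What about the alkyne? C4 and C9 share the triple bond. C9 bears a methyl group. C4 bears a benzene ring, and the fluorine sits on the ring carbon next to the one attached to C4, the ortho position.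

So which atoms meet? Two bonds form. C1-C4 joins the carbon of the sulfine to the alkyne carbon that bears the aryl group, and O3-C9 joins the oxygen to the alkyne carbon that bears the methyl group. No atom leaves, and you will find no bond that breaks outright. C1-S8 drops to a single bond. C4-C9, a triple bond on the left, is a double bond on the right.

What do you have in the product? A new ring of five atoms, made up of C1, S8, O3, C9 and C4, with both formal charges gone. C1 now bears its two methyl groups beside S8 and C4, C9 bears its methyl group and O3, and C4 bears the aryl group.

On geometries from B3LYP-D3(BJ)/def2-SVP throughout: electronic energies in the gas phase, with barriers from the separated molecules. At B3LYP/def2-SVP this step's barrier is 23.6 kcal/mol, at B3LYP-D3(BJ)/def2-SVP 12.0 kcal/mol: a move by -11.6 kcal/mol. For that change the class's median is -8.9 kcal/mol over 511 steps computed alike; eight of ten lie between -10.6 kcal/mol and -6.8 kcal/mol; this step lies under the lower end of that span. The barrier at B3LYP/def2-SVP with the class's median added came within 2.1 kcal/mol of the barrier at B3LYP-D3(BJ)/def2-SVP in eight of ten or more of these steps: allow for as much on a next step of the class. This step's own sum, 14.7 kcal/mol, misses its barrier at B3LYP-D3(BJ)/def2-SVP by 2.7 kcal/mol: more than the allowance. The def2-SVP basis is too small for the bonds of oxidised sulfur. This step's barrier is better taken from ωB97M-V/def2-TZVP, which on the same geometries gives 22.5 kcal/mol.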